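`N[C:4](=O)[O:3]O.C[C:6](C)=[CH2:1]`

On the drawing, C4 is a carbonyl carbon that also bears an amino group and O3, and O3 in turn bears a hydroxyl oxygen; C6 bears two methyl groups and C1 bears two hydrogens: `N[C:4](=O)[O:3]O.C[C:6](C)=[CH2:1]>>C[C:6](C)([O:3]O)[CH2:1][C:4](N)=O`. The class of this step gathers steps that start from two molecules, drawn from a public data set and recomputed alike, in each of which, as here, a carbon-carbon bond forms, a carbon-oxygen bond forms, a carbon-oxygen bond breaks and a carbon-carbon double bond becomes a single bond. The sorting looks at the changing bonds and at which of them share an atom, at nothing beyond in the molecules; the members hold up to 10 non-hydrogen atoms.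

The left-hand molecule is peroxycarbamic acid, a carbonyl group with an amino group on one side and a peroxide chain on the other. The right-hand molecule is isobutene, whose carbon-carbon double bond joins C6 to C1. Both ends of that double bond react, and each goes to a different atom of the acid. C1, the methylene end, meets the carbonyl carbon, and the new bond C1-C4 forms. C6, the end with the methyl groups, meets the inner peroxide oxygen, and the new bond C6-O3 forms. C4-O3, the single bond that holds the peroxide chain on the carbonyl carbon, breaks. C6-C1 drops to a single bond. At the saddle point, C1, C4, O3 and C6 form a ring of four atoms. The product is one molecule, a tertiary hydroperoxide that also carries a primary amide: C6 now bears the hydroperoxy group, and C1 now bears the amide group.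

Barriers from the separated molecules, in electronic energy, in the gas phase, on geometries optimised at B3LYP-D3(BJ)/def2-SVP. Between B3LYP-D3(BJ)/def2-SVP and ωB97M-V/def2-TZVP this step's barrier moves by +4.8 kcal/mol: from 43.3 kcal/mol to 48.1 kcal/mol. For that change the class's median is +5.3 kcal/mol over 179 steps computed alike; eight of ten lie between +2.7 kcal/mol and +9.2 kcal/mol; this step lies inside that span. What carries over to a next step computed alike is the barrier at B3LYP-D3(BJ)/def2-SVP plus the class's median, with an allowance of 3.9 kcal/mol, as an estimate of the barrier at ωB97M-V/def2-TZVP: eight of ten or more of the counted steps lay inside. This step's own barriers, 43.3 kcal/mol at B3LYP-D3(BJ)/def2-SVP and 48.1 kcal/mol at ωB97M-V/def2-TZVP, differ by 4.8 kcal/mol; adding the median gives 48.6 kcal/mol and leaves 0.5 kcal/mol: within the allowance. The 179 steps counted include this step.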